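`O=[N+]([O-])c1ccc(-[n:9]2[n:6][n:8][c:3](-c3ccccc3)[n:1]2)cc1`

The ring is five-membered, with four nitrogens and one carbon. A phenyl group sits on C3 and a para-nitrophenyl group sits on N9; N1 stands between these two atoms, and N6 and N8 complete the ring. The reaction as drawn is `O=[N+]([O-])c1ccc(-[n:9]2[n:6][n:8][c:3](-c3ccccc3)[n:1]2)cc1>>O=[N+]([O-])c1ccc([N-:9][N+:1]#[C:3]c2ccccc2)cc1.[N:6]#[N:8]`. The step drawn here, read from left to right, is a loss of dinitrogen from a 2,5-disubstituted tetrazole to a nitrile imine. Two bonds break, C3-N8 and N9-N6, and the pair N6 and N8 leaves as dinitrogen. The remaining chain runs from N9 through N1 to C3, drawn with a negative charge on N9, a positive charge on N1 and a triple bond from N1 to C3.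

The forecaster reasoned that the ring bonds would have to stretch considerably before the new triple bonds began to pay back. It expected the phenyl group on C3 to help by spreading the cationic character. The forecaster judged the para-nitrophenyl group on N9 to be the more important one. That group should pull negative charge away from N9 and stabilize both the product and a product-like transition state. The forecaster concluded that these groups should trim the barrier. The forecaster argued that the dinitrogen bond would not fully repay the lost ring and the reactive dipole. It expected an uphill step in electronic energy, tempered by the nitro group.

What follows is electronic energy at ωB97M-V/def2-TZVP on geometries from B3LYP-D3(BJ)/def2-SVP in the gas phase wherever nothing else is named, with each barrier counted from the reactant at its lowest located minimum. The calculation arrives at a 44.4 kcal/mol barrier in electronic energy above the reactant at its lowest located minimum at ωB97M-V/def2-TZVP//B3LYP-D3(BJ)/def2-SVP in the gas phase. The blind forecast of 38.0 kcal/mol for the barrier in electronic energy above the reactant at its lowest located minimum at ωB97M-V/def2-TZVP//B3LYP-D3(BJ)/def2-SVP in the gas phase was 6.4 kcal/mol too low.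

The next question is what the vibrations add. Zero-point energy is the vibrational energy that a molecule keeps even in its lowest state. With that term included, the saddle point stands at a 40.8 kcal/mol barrier in electronic energy with zero-point energy above the reactant at its lowest located minimum at ωB97M-V/def2-TZVP//B3LYP-D3(BJ)/def2-SVP in the gas phase. Enthalpy brings a 41.5 kcal/mol barrier in enthalpy above the reactant at its lowest located minimum at ωB97M-V/def2-TZVP//B3LYP-D3(BJ)/def2-SVP in the gas phase. The harmonic treatment comes to a 39.5 kcal/mol barrier in free energy (harmonic, 1 atm) above the reactant at its lowest located minimum at ωB97M-V/def2-TZVP//B3LYP-D3(BJ)/def2-SVP in the gas phase. Moving the standard state gives a 39.5 kcal/mol barrier in free energy (harmonic, 1 M) above the reactant at its lowest located minimum at ωB97M-V/def2-TZVP//B3LYP-D3(BJ)/def2-SVP in the gas phase. Grimme's handling of the low modes yields a 39.9 kcal/mol barrier in free energy (low modes after Grimme, 1 atm) above the reactant at its lowest located minimum at ωB97M-V/def2-TZVP//B3LYP-D3(BJ)/def2-SVP in the gas phase. That handling at the other standard state gives a 39.9 kcal/mol barrier in free energy (low modes after Grimme, 1 M) above the reactant at its lowest located minimum at ωB97M-V/def2-TZVP//B3LYP-D3(BJ)/def2-SVP in the gas phase.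

The minimum at the reactant end of the path is a starting point of its own. From there the calculation has a 44.4 kcal/mol barrier in electronic energy above the minimum at the reactant end of the path at ωB97M-V/def2-TZVP//B3LYP-D3(BJ)/def2-SVP in the gas phase.

The step leads on to dinitrogen and the nitrile imine `O=[N+]([O-])c1ccc([N-][N+]#Cc2ccccc2)cc1`. The path ends with a 16.8 kcal/mol reaction energy in electronic energy between the minima at the two ends of the path at ωB97M-V/def2-TZVP//B3LYP-D3(BJ)/def2-SVP in the gas phase. The geometry method yields a 14.2 kcal/mol reaction energy in electronic energy between the minima at the two ends of the path at B3LYP-D3(BJ)/def2-SVP in the gas phase. The two sides show an 18.7 kcal/mol reaction energy in electronic energy between the separate, relaxed molecules of the two sides at ωB97M-V/def2-TZVP//B3LYP-D3(BJ)/def2-SVP in the gas phase. As for the overall energy change, the blind forecast of 10.0 kcal/mol for the reaction energy in electronic energy between the separate, relaxed molecules of the two sides at ωB97M-V/def2-TZVP//B3LYP-D3(BJ)/def2-SVP in the gas phase was 8.7 kcal/mol too low.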